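A: The forecaster could see the drawn structures, the bonds that change, the level and the medium, and it could see no number of the calculation. The step as drawn is `CCO[C@@:5]1(C)[CH:6]=[CH:8][S:7]1>>CCO/[C:5](C)=[CH:6]/[CH:8]=[S:7]`. The step drawn here, read from left to right, is a four-electron ring opening of a 2H-thiete.

B: What can anyone read off that drawing?

A: The drawn ring has four members, one of them sulfur. C5 is the ring carbon bonded to S7, and it carries the ethoxy group and a methyl group. S7-C5 breaks, C6-C5 rises to a double bond, C8-C6 drops to a single bond and S7-C8 rises to a double bond.

B: What did the forecaster make of those substituents on C5?

A: The forecaster reasoned that C5 would turn trigonal and partly electron-deficient as S7 departed. It expected the ethoxy oxygen to donate into that vacancy and the methyl group to help slightly. It reasoned that a long and weak carbon-sulfur bond would cost less to stretch. The forecaster concluded that these effects would put the barrier well below that of an all-carbon ring.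

B: And the breaking bond?

A: The forecaster reasoned that the length and softness of a carbon-sulfur bond would push the stretch of S7-C5 slightly further than in comparable four-membered rings.

B: Where would the transition state fall along the path?

A: The forecaster reasoned that the gain in conjugation would make the step exothermic, which would pull the transition state toward the reactant side. It expected the required twist and the lengthening of the bond to keep the transition state from being truly early. The forecaster judged its position central.

B: Now the calculation. Is there a real saddle point on this path?

A: The calculation locates a structure with a single imaginary frequency of 215i cm-1.

B: How high does it lie?

A: Barriers are counted from the reactant at its lowest located minimum; unless something else is named they are given in electronic energy, in the gas phase, at PBE0-D3(BJ)/def2-TZVP//B3LYP-D3(BJ)/def2-SVP. For this opening the calculation arrives at a barrier in electronic energy above the reactant at its lowest located minimum at PBE0-D3(BJ)/def2-TZVP//B3LYP-D3(BJ)/def2-SVP in the gas phase that comes to 12.5 kcal/mol. The blind forecast of 22.0 kcal/mol for the barrier in electronic energy above the reactant at its lowest located minimum at PBE0-D3(BJ)/def2-TZVP//B3LYP-D3(BJ)/def2-SVP in the gas phase lies 9.5 kcal/mol over the calculated value.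

B: And the energy of the whole step?

A: The step comes out with a reaction energy of -11.8 kcal/mol in electronic energy between the separate, relaxed molecules of the two sides at PBE0-D3(BJ)/def2-TZVP//B3LYP-D3(BJ)/def2-SVP in the gas phase.

B: How long does the breaking bond get?

A: The optimised geometries have S7-C5 at 1.99 Å at the reactant end of the path and then S7-C5 at 2.63 Å at the transition state. The forecast of 2.35 Å for S7-C5 is 0.28 Å shorter than the calculated value.

B: What do the atoms of that bond carry, and how far have the ring bonds come?

A: The charges are IAO charges and the bond orders are of Wiberg's kind, in the IAO basis, at B3LYP-D3(BJ)/def2-SVP. The sulfur atom comes with S7 with a charge of -0.01 e at the reactant end of the path and S7 with a charge of -0.23 e at the transition state. Its carbon partner comes with C5 with a charge of 0.22 e at the reactant end of the path and C5 with a charge of 0.34 e at the transition state. Around the ring the calculation has S7-C5 with a bond order of 0.37 and S7-C8 with a bond order of 1.32. Alongside stand C6-C5 with a bond order of 1.14 and C8-C6 with a bond order of 1.63.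

B: And measured as progress?

A: S7-C5 has made 65% of its change in bond order. Along the path the bonds change in one stage. The blind forecast that the transition state would be central does not hold: the saddle point is late.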